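`C[C:1]1(C)[S:9][CH:4]=[CH:7][CH:2]=[C:3]1c1cccnc1`

Two methyl groups sit on C1, the saturated ring carbon bonded to S9, and a pyridine ring sits on C3, the ring carbon next to C1. The other neighbour of S9 is C4, which bears a hydrogen, and C7 and C2 stand between C4 and C3 in the ring.

The step as drawn is `C[C:1]1(C)[S:9][CH:4]=[CH:7][CH:2]=[C:3]1c1cccnc1>>C[C:1](C)=[C:3](c1cccnc1)/[CH:2]=[CH:7]\[CH:4]=[S:9]`.

As drawn, from left to right, this step is a six-electron ring opening of a 2H-thiopyran, in which the bond from sulfur to the saturated ring carbon breaks, to an open-chain thiocarbonyl compound with a cis middle double bond.

Now the drawings can be read bond by bond. S9-C1 breaks. S9-C4 rises to a double bond, and so do C1-C3 and C2-C7. C3-C2 and C7-C4 each drops to a single bond. In the open chain the two methyl groups stand at one end, on C1, and S9 stands at the other.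

The saddle point and the minima on both sides were optimised at B3LYP-D3(BJ)/def2-SVP in the gas phase, and every other level is a single point on those structures. How high is the barrier, and how much does its number differ from level to level?

Read every energy as electronic energy at B3LYP-D3(BJ)/def2-SVP in the gas phase unless the sentence names something else, and every barrier as measured from the reactant at its lowest located minimum. The calculation gives a barrier above the reactant at its lowest located minimum, in electronic energy at B3LYP-D3(BJ)/def2-SVP in the gas phase that comes to 22.5 kcal/mol.

What does a change of basis set give while the functional stays the same? One answer is a barrier above the reactant at its lowest located minimum, in electronic energy at B3LYP-D3(BJ)/6-31G(d)//B3LYP-D3(BJ)/def2-SVP in the gas phase that comes to 21.8 kcal/mol. The other basis set yields a barrier above the reactant at its lowest located minimum, in electronic energy at B3LYP-D3(BJ)/def2-TZVP//B3LYP-D3(BJ)/def2-SVP in the gas phase that comes to 22.8 kcal/mol.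

And what does a different functional give? Here the step has a barrier above the reactant at its lowest located minimum, in electronic energy at ωB97X-D/def2-TZVP//B3LYP-D3(BJ)/def2-SVP in the gas phase that comes to 29.5 kcal/mol.

What does the product cost against the reactant, level by level? The computed step carries a reaction energy of 15.3 kcal/mol between the reactant and the product, each at its lowest located minimum, in electronic energy at B3LYP-D3(BJ)/def2-SVP in the gas phase. Next comes a reaction energy of 13.3 kcal/mol between the reactant and the product, each at its lowest located minimum, in electronic energy at B3LYP-D3(BJ)/6-31G(d)//B3LYP-D3(BJ)/def2-SVP in the gas phase. Then there is a reaction energy of 14.2 kcal/mol between the reactant and the product, each at its lowest located minimum, in electronic energy at B3LYP-D3(BJ)/def2-TZVP//B3LYP-D3(BJ)/def2-SVP in the gas phase. The last level brings a reaction energy of 18.2 kcal/mol between the reactant and the product, each at its lowest located minimum, in electronic energy at ωB97X-D/def2-TZVP//B3LYP-D3(BJ)/def2-SVP in the gas phase.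

How large is each shift of the barrier against the level of the geometry?

Set against B3LYP-D3(BJ)/def2-SVP, B3LYP-D3(BJ)/6-31G(d)//B3LYP-D3(BJ)/def2-SVP moves the barrier, counted from the reactant at its lowest located minimum, by 0.7 kcal/mol, which counts as about the same, both in electronic energy in the gas phase.

Set against B3LYP-D3(BJ)/def2-SVP, B3LYP-D3(BJ)/def2-TZVP//B3LYP-D3(BJ)/def2-SVP moves the barrier, counted from the reactant at its lowest located minimum, by 0.3 kcal/mol, which counts as about the same, both in electronic energy in the gas phase.

Set against B3LYP-D3(BJ)/def2-SVP, ωB97X-D/def2-TZVP//B3LYP-D3(BJ)/def2-SVP raises the barrier, counted from the reactant at its lowest located minimum, by 7.0 kcal/mol, both in electronic energy in the gas phase.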